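I start with what is drawn. The reaction as drawn is `CC(C)[B:9](C(C)C)[CH2:1][C:7](C)=[O:8]>>CC(C)[B:9](C(C)C)[O:8][C:7](C)=[CH2:1]`. On the left, boron B9 carries two isopropyl groups and the methylene carbon C1. C1 is joined to C7, and C7 holds a methyl group and the carbonyl oxygen O8. C1 and C7 lie between B9 and O8. On the right, B9 holds O8, and C1 is a methylene end on C7.

The step drawn here, read from left to right, is a 1,3-shift of boron from carbon to oxygen in an alpha-boryl ketone.

I count the changes as drawn. B9-O8 forms. B9-C1 breaks. C1-C7 rises to a double bond. C7-O8 drops to a single bond. The two isopropyl groups and the methyl group stay where they are.

Now I want the height of the pass between these two structures. How high is it? Does it come as one number or as several? How far does it move when I change the method and hold the geometries? How far does it move when a solvent surrounds the molecule? I take these in turn.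

I fix the convention now: the level is ωB97M-V/def2-TZVP//B3LYP-D3(BJ)/def2-SVP in the gas phase and the energies are given in electronic energy, unless something else is named; a barrier is counted from the reactant at its lowest located minimum. For this saddle point the calculation finds a barrier of 6.6 kcal/mol in electronic energy above the reactant at its lowest located minimum at ωB97M-V/def2-TZVP//B3LYP-D3(BJ)/def2-SVP in the gas phase.

That is my reference. Next I set the levels side by side. The barrier in electronic energy above the reactant at its lowest located minimum in the gas phase, always with the saddle point and the minima on both sides as optimised at B3LYP-D3(BJ)/def2-SVP, comes to 9.0 kcal/mol at B3LYP-D3(BJ)/def2-SVP, 10.2 kcal/mol at B3LYP-D3(BJ)/6-31G(d), 6.0 kcal/mol at PBE0-D3(BJ)/def2-SVP, 7.1 kcal/mol at PBE0-D3(BJ)/def2-TZVP and 6.6 kcal/mol at ωB97M-V/def2-TZVP.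

Now I measure the shifts from the level that made the geometries. I hold the functional and swap the basis set. Going from B3LYP-D3(BJ)/def2-SVP to B3LYP-D3(BJ)/6-31G(d)//B3LYP-D3(BJ)/def2-SVP, in electronic energy in the gas phase, raises the barrier, counted from the reactant at its lowest located minimum, by 1.2 kcal/mol. Then I swap the functional and keep the basis set. Going from B3LYP-D3(BJ)/def2-SVP to PBE0-D3(BJ)/def2-SVP//B3LYP-D3(BJ)/def2-SVP, in electronic energy in the gas phase, lowers the barrier, counted from the reactant at its lowest located minimum, by 3.0 kcal/mol. Then I swap both. Going from B3LYP-D3(BJ)/def2-SVP to PBE0-D3(BJ)/def2-TZVP//B3LYP-D3(BJ)/def2-SVP, in electronic energy in the gas phase, lowers the barrier, counted from the reactant at its lowest located minimum, by 1.9 kcal/mol.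

Last come the surroundings. I take one solvent with two continuum models. Going from the gas phase to a conductor-like polarizable continuum model of acetonitrile at B3LYP-D3(BJ)/def2-SVP, in electronic energy, raises the barrier, counted from the reactant at its lowest located minimum, by 1.4 kcal/mol. The second model comes next. Going from the gas phase to the SMD (solvation model based on density) continuum model of acetonitrile at B3LYP-D3(BJ)/def2-SVP, in electronic energy, raises the barrier, counted from the reactant at its lowest located minimum, by 1.3 kcal/mol. I change the solvent and run through the same two models. Going from the gas phase to a conductor-like polarizable continuum model of toluene at B3LYP-D3(BJ)/def2-SVP, in electronic energy, moves the barrier, counted from the reactant at its lowest located minimum, by 0.7 kcal/mol, which counts as about the same. Now the second model again. Going from the gas phase to the SMD (solvation model based on density) continuum model of toluene at B3LYP-D3(BJ)/def2-SVP, in electronic energy, moves the barrier, counted from the reactant at its lowest located minimum, by 0.7 kcal/mol, which counts as about the same.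

That leaves the far side of the pass. Where does the step lead? Boron ends on oxygen, and I want the energy of that end against the start.

The step has a reaction energy in electronic energy between the minima at the two ends of the path at B3LYP-D3(BJ)/def2-SVP in the gas phase that comes to -17.0 kcal/mol. It shows a reaction energy in electronic energy between the minima at the two ends of the path at ωB97M-V/def2-TZVP//B3LYP-D3(BJ)/def2-SVP in the gas phase that comes to -15.6 kcal/mol.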